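`C[N+:7](C)([O-:1])[CH2:8][C:3]#[C:4]c1ccccc1`

C4-O1 and C8-N7: which of these is made and which is broken in `C[N+:7](C)([O-:1])[CH2:8][C:3]#[C:4]c1ccccc1>>C[N:7](C)[O:1][C:4](c1ccccc1)=[C:3]=[CH2:8]`?

The step drawn here, read from left to right, is a [2,3] shift of propargylamine N-oxides to O-allenyl hydroxylamines.

Take the reactant atom by atom. N7 carries a formal positive charge and bears two methyl groups, the oxygen O1 and the methylene carbon C8. O1 has a single bond to N7 alone and carries a formal negative charge. C8 is bonded to C3, C3 is joined to C4 by a triple bond, and C4 bears the phenyl ring. Read along the chain, the reacting atoms run O1, N7, C8, C3, C4. The bond to make is C4-O1, between the oxygen and the alkyne carbon that bears the phenyl ring. The bond to break is C8-N7, the link between the nitrogen and the methylene carbon. C3-C8, a single bond in the reactant, rises to a double bond. C4-C3 drops to a double bond from the triple bond. The product is an allene: C3 stands between two double bonds, C8 is its terminal methylene, and C4 now bears the phenyl ring and O1. O1 has single bonds to C4 and N7, N7 bears O1 and the two methyl groups, and both atoms are free of formal charge.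

The two barriers told here count from the reactant at its lowest located minimum; in this class one molecule passes through the saddle point; all at B3LYP-D3(BJ)/def2-SVP, geometries and harmonic frequencies too, as an ideal gas at 298.15 K and 1 atm. Zero-point energy, thermal enthalpy and entropy all change on the way up; the first two changes, and minus the temperature times the third, make the electronic barrier a free energy of activation. A barrier of 12.3 kcal/mol in free energy stands beside this step's electronic barrier of 13.2 kcal/mol: the correction is -0.9 kcal/mol. Over 36 counted steps of the class: a median correction of -1.8 kcal/mol, -2.1 kcal/mol to -0.8 kcal/mol for four in five; this step's correction lies inside that range. A margin of 1.0 kcal/mol around the electronic barrier less 1.8 kcal/mol took in at least four in five of these steps: keep it for a further step. On this step the rule predicts 11.4 kcal/mol, the calculation finds 12.3 kcal/mol, 0.9 kcal/mol away, inside the margin. This step's electronic barrier is better taken from ωB97M-V/def2-TZVP, which on the same geometries gives 23.1 kcal/mol.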